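What bonds does `O=[C:3]=[C:9](Cl)Cl.CC(=O)N(C)[C:2]#[C:5]C(F)(F)F>>CC(=O)N(C)[C:2]1=[C:5](C(F)(F)F)[C:9](Cl)(Cl)[C:3]1=O` have to make and break, and how far apart do its barriers lie between two kinds of calculation?

The bonds to make are C9-C5 and C3-C2; what gives way is part of two multiple bonds, C9-C3 and C2-C5, and no atom leaves either molecule. As drawn, from left to right, this step is a [2+2] cycloaddition of a ketene with an alkyne to a cyclobutenone.

Take the ketene, `O=[C:3]=[C:9](Cl)Cl`. C3 carries a double bond to oxygen and a double bond to C9, and C9 carries two chlorine atoms. The alkyne, `CC(=O)N(C)[C:2]#[C:5]C(F)(F)F`, has a triple bond between C2 and C5. C2 carries a nitrogen, and that nitrogen bears a methyl group and an acetyl group. C5 carries a trifluoromethyl group. None of the four carbons named in the new bonds bears a hydrogen. In the drawing the two molecules join end to end: the chlorine-bearing end of the ketene meets the trifluoromethyl-bearing end of the alkyne, and the oxygen-bearing end meets the nitrogen-bearing end.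

The product, `CC(=O)N(C)[C:2]1=[C:5](C(F)(F)F)[C:9](Cl)(Cl)[C:3]1=O`, has a new four-membered carbon ring. C9-C3 drops to a single bond, and C2-C5 is a double bond in the ring. C3 is now a ring carbonyl carbon, and C9 is a ring carbon with both chlorines.

Gas phase, electronic energies, barriers from the separated molecules; the geometries come from B3LYP-D3(BJ)/def2-SVP. +4.4 kcal/mol: by so much this step's barrier moves from B3LYP-D3(BJ)/def2-SVP, 14.1 kcal/mol, to B3LYP-D3(BJ)/def2-TZVP, 18.5 kcal/mol. In its class 102 steps are computed alike, median move +3.0 kcal/mol; the middle eight tenths reach from +2.2 kcal/mol to +4.3 kcal/mol: this step lies over the upper end of that span. The B3LYP-D3(BJ)/def2-TZVP barrier of a next step computed alike is estimated from its B3LYP-D3(BJ)/def2-SVP barrier by adding the class's median, and 1.3 kcal/mol is the allowance: in the class itself that held for eight of ten or more of the steps. Left as they are, this step's two barriers are 4.4 kcal/mol apart; the sum comes to 17.1 kcal/mol with the median, 1.4 kcal/mol away: outside the allowance. This step belongs to the 102 steps counted.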